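In `COC(=O)[C:2]#[N+:6][N-:8]C.C[C:5]#[C:1]c1ccccn1>>COC(=O)[c:2]1[n:6][n:8](C)[c:5](C)[c:1]1-c1ccccn1`, which bonds have to be made and broken, and how high is the barrier of this step?

Two bonds have to be made, C2-C1 and N8-C5, and none has to be broken. The step drawn here, read from left to right, is a 1,3-dipolar cycloaddition of a nitrile imine to an alkyne. The nitrile imine is `C[N-:8][N+:6]#[C:2]C(=O)OC`. Its reacting chain runs from C2 through N6 to N8: C2 is joined to N6 by a triple bond, N6 carries a formal positive charge, and N8 carries a formal negative charge. C2 bears a methyl ester group, attached through the carbonyl carbon of the ester, and N8 bears a methyl group. The alkyne is `C[C:5]#[C:1]c1ccccn1`. Its triple bond is C1-C5. C5 bears a methyl group, and C1 bears a pyridine ring, attached through the ring carbon next to the ring nitrogen. The product is `COC(=O)[c:2]1[n:6][n:8](C)[c:5](C)[c:1]1-c1ccccn1`, a pyrazole with neither formal charge left on N6 or N8. C2-C1 joins the carbon with the ester group to the carbon with the pyridine ring, and N8-C5 joins the nitrogen with its methyl group to the carbon with its methyl group. These two new bonds close a five-membered ring of C2, N6, N8, C5 and C1, with the two nitrogens adjacent. The triple bonds C2-N6 and C1-C5 of the reactants are ring bonds of the product.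

No structure was relaxed in a solvent model: each such model acts on the gas-phase geometries as they are; barriers are heights above the separated molecules; every barrier here is an electronic energy at B3LYP-D3(BJ)/def2-SVP. In the gas phase this step's barrier is 3.3 kcal/mol; in a conductor-like polarizable continuum model of acetonitrile it is 5.4 kcal/mol; that makes a shift of +2.1 kcal/mol. Among the steps counted for the class, 341 in all, the shift of the barrier has +2.1 kcal/mol as its median and +1.3 kcal/mol to +3.1 kcal/mol as the span of eight in ten; this step belongs to those counted and lies within that span. When a further step of the class is taken up, add 2.1 kcal/mol to its barrier in the gas phase to estimate the one in the conductor-like model of acetonitrile; that estimate has a margin of 1.0 kcal/mol (so far does the span reach from its median); what the margin covers is the shift's spread among the counted steps, not a model's error. Put to this step, the rule gives 3.3 kcal/mol plus 2.1 kcal/mol, or 5.4 kcal/mol: to the tenth the barrier computed in the conductor-like model of acetonitrile; with nothing added the gap would be 2.1 kcal/mol.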